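Notes to self on the ring expansion `[H]/N=[C:1]1/C[C:8]1(C)/[C:5](C)=[CH:3]/C>>[H]/N=[C:1]1/C[C:8](C)=[C:5](C)[CH:3]1C`.

On seeing the structures, the forecaster thought of a three-membered ring with an alkenyl arm that opens up into a five-membered ring. The forecaster reasoned that a formal shift of carbon like this would behave like a homolysis and a recombination, so that the barrier should depend on how well the two ends of the stretched ring bond are stabilised. To the forecaster both ends looked well supported. It reasoned, mistakenly, that a developing radical at C1 would spread into the exocyclic imine; in fact a radical on the imine carbon itself is a σ radical, orthogonal to the π bond. It reasoned that a developing radical at C8 would spread as an allyl unit over C8, C5 and C3, with the methyl groups expected to help. Adding the relief of opening the small ring, the forecaster expected a barrier below that of the unsubstituted parent. On geometry, the forecaster expected C1-C8 to be largely broken at the transition state. The forecaster expected the C3-C1 contact to be the longer of the two, because it thought the allyl fragment would have to rotate to bring C3 over C1. Weighing an advanced cleavage against a closure that had hardly begun, the forecaster judged that the transition state would be central.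

What I can read off the drawings myself. The reactant `[H]/N=[C:1]1/C[C:8]1(C)/[C:5](C)=[CH:3]/C` is a three-membered ring: C1 bears the imine nitrogen, C8 bears a methyl group and the alkenyl arm, and a methylene carbon is the third ring atom. In the arm, C5 carries a methyl group and is double-bonded to C3, which carries a methyl group and a hydrogen. In the product `[H]/N=[C:1]1/C[C:8](C)=[C:5](C)[CH:3]1C`, C1-C8 breaks and C3-C1 forms, so a five-membered ring results. C3-C5 drops to a single bond. C5-C8 rises to a double bond. The four reacting atoms C1, C8, C5 and C3 form a ring of four at the transition state.

Now the geometry of the saddle point. The calculation gives lengths of 2.08 Å for C1-C8 and 2.47 Å for C3-C1 at the transition state. For the electronic side I need a convention: charges are IAO charges and bond orders are Wiberg bond orders in the IAO basis, at B3LYP-D3(BJ)/def2-SVP on the data set's geometries. The calculation gives a bond order of 0.42 for C1-C8 at the transition state and a bond order of 0.28 for C3-C1. The allyl part shows a bond order of 1.50 for C3-C5 and a bond order of 1.36 for C5-C8. On how far each has come: C1-C8 stands at 55% of its change in bond order, and C3-C1 stands at 28% of its change in bond order. On the two compared: C1-C8 is further along than C3-C1 at the transition state. As an average, on average the two forming and breaking bonds stand at 41% of their change in bond order at the transition state. The charges the calculation gives are 0.17 e on C1, -0.20 e on C3 and -0.04 e on C8.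

Next the energies, and the convention for them: energies are given in electronic energy at B3LYP-D3/TZVP in the gas phase, unless something else is named, and a barrier is counted from the reactant as the data set optimised it on its own. The saddle point and the energies, at B3LYP-D3/TZVP, come from the RGD1 data set, which assigned the saddle point to this reaction with a trained classifier and reports no path followed from it at a DFT level; ours, on the data set's geometries, are the bond orders and charges, at B3LYP-D3(BJ)/def2-SVP. The data set lists this step in the opposite direction: the side told here as the reactant is the one that it lists as the product, and the barrier told here is counted from the data set's own energies of the saddle point and of that side.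

For the height, the calculation gives a barrier of 48.0 kcal/mol in electronic energy at B3LYP-D3/TZVP in the gas phase (above the reactant as the data set optimised it on its own). For the balance of the two sides, the calculation gives a reaction energy in electronic energy at B3LYP-D3/TZVP in the gas phase (between the molecules of the two sides, each as the data set optimised it on its own) that comes to -39.0 kcal/mol. For the way back, the calculation gives a reverse barrier of 87.0 kcal/mol in electronic energy at B3LYP-D3/TZVP in the gas phase (above the product as the data set optimised it on its own).

Item by item, for my own calibration. On the barrier: the blind forecast of 40.0 kcal/mol for the barrier in electronic energy at B3LYP-D3/TZVP in the gas phase (above the reactant as the data set optimised it on its own) came out 8.0 kcal/mol too low. On the breaking ring bond: the blind forecast of 2.25 Å for C1-C8 at the transition state came out 0.17 Å too long. On the closing bond: the forecast of 2.45 Å for C3-C1 came out 0.02 Å too short, which counts as a hit. On the position of the transition state: the blind forecast that the transition state would be central holds: the transition state is central.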